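`c1coc([N+:5](=[CH2:8])[CH-:9]/[CH:7]=[CH:4]\[CH3:1])c1`

The nitrogen N5 carries three groups as drawn: a furan ring, joined through the ring carbon next to the oxygen; the methylene carbon C8, double-bonded to N5; and the carbon C9, which bears one hydrogen and the formal negative charge. N5 bears the formal positive charge. C9 is bonded to C7, C7 is double-bonded to C4, and C4 bears the methyl carbon C1, one of whose hydrogens is H1. The step as drawn is `c1coc([N+:5](=[CH2:8])[CH-:9]/[CH:7]=[CH:4]\[CH3:1])c1>>c1coc([N:5]([CH3:8])/[CH:9]=[CH:7]\[CH:4]=[CH2:1])c1`. As drawn, from left to right, this step is a [1,6] shift of hydrogen from a methyl group, cis to the dipole on the far carbon of the vinyl group, to the methylene end of a vinyl azomethine ylide, giving an N-methyl-1-aminodiene. The H1-C1 bond breaks and the H1-C8 bond forms. C1-C4 rises to a double bond, and C7-C9 rises to a double bond. C4-C7 drops to a single bond, and N5-C8 drops to a single bond. In the product no atom carries a formal charge: N5 now bears a methyl group made up of C8 and the former H1, C1 is a terminal methylene, and the new double bonds make up a diene with N5 on C9. Counted from the reactant at its lowest located minimum: electronic energies, gas phase, geometries from B3LYP-D3(BJ)/def2-SVP throughout. 5.8 kcal/mol at M06-2X/def2-TZVP, 5.3 kcal/mol at ωB97M-V/def2-TZVP: this step's barrier moves by -0.5 kcal/mol between the two. The median move among 127 steps of its class computed alike is -0.6 kcal/mol; eight of ten of those steps lie between -1.2 kcal/mol and 0.0 kcal/mol: this step lies inside that span. Take the barrier at M06-2X/def2-TZVP of a next step computed alike and add the median of its class; the barrier at ωB97M-V/def2-TZVP should lie within 0.6 kcal/mol of that: among the steps counted the allowance covered eight of ten or more. Before anything is added, this step's two barriers stand 0.5 kcal/mol apart; with the median added the sum reads 5.2 kcal/mol and misses by 0.1 kcal/mol: within the allowance. This step belongs to the 127 steps counted.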